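The reaction as drawn is `Cc1cccc2c(Cc3ccccc3)cn([C@@H]3OC[C@@H](O)[C@H]([OH:7])[C@H]3O)c12.CN(C)c1cc[n+:8]([C:2](C)=O)cc1.C[C:5](=O)[O-:6]>>Cc1cccc2c(Cc3ccccc3)cn([C@@H]3OC[C@@H](O)[C@H]([O:7][C:2](C)=O)[C@H]3O)c12.C[C:5](=O)[OH:6].CN(C)c1cc[n:8]cc1`. The drawing shows an acyl transfer from an acyl pyridinium ion to an alcohol, with a carboxylate taking the proton. In the substrate, O7 belongs to the middle one of three hydroxyl groups on a six-membered ring with one ring oxygen, and H7 sits on O7. In the acetyl dimethylaminopyridinium, the acetyl carbon C2 is bonded to the ring nitrogen N8, which carries the formal positive charge, and a dimethylamino group stands opposite N8 on the ring. The acetate carries its negative charge on O6, which is bonded to C5. In the products, O7 bears the acetyl group, O6 bears the former H7, and N8 is a neutral ring nitrogen. O7-C2 and H7-O6 form; C2-N8 and O7-H7 break.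

The forecaster saw the drawings, the bonds that change, the method and the questions, but no number. The forecaster pictured the reactants in the gas phase as a tight ion pair. It reasoned that this pair would be strongly stabilized and would have to pay for reorganization. It argued that O7 would have to be brought onto C2 and that the planar acyl group would have to bend. The forecaster thought that acetate would be a strong base in the gas phase and that removal of H7 would give O7 alkoxide character just as O7 meets the electrophilic carbon. Charge neutralization should also be favourable overall. The forecaster inferred a value for the barrier from these costs and gains. At the highest point the forecaster expected proton transfer to be the more advanced change, on the mistaken premise that the acetate oxygen would hold a proton better than an unbonded alkoxide would; an alkoxide is normally the stronger base. On the forecaster's premise, H7-O6 should be close to a finished hydroxyl bond at that point; O7-C2 should be partly formed but clearly long.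

Behind the energies and coordinates stands a neural network potential, OrbMol v2. The potential approximates ωB97M-V with def2-TZVPD. Electronic energies were corrected by a small network taught on like steps at the potential's target DFT level. Throughout, the scale is gas-phase electronic energy, from the starting minimum; at the start of the path the molecules form a single complex. For this step the calculation yields a barrier of 16.5 kcal/mol. The blind forecast of 12.0 kcal/mol for the barrier ended up 4.5 kcal/mol too low. The step comes with an energy change of -14.3 kcal/mol from start to end of the path, with the products together as one complex. A single arrangement and conformer of the partners was followed, and a lower one is not ruled out.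

Now the geometry. The reactant has C2-N8 measuring 1.46 Å in the path's first minimum and O7-H7 at 0.99 Å at the reactant end. The product has O7-C2 of length 1.36 Å at the end of the path and H7-O6 at 0.99 Å at the path's end. Bond orders are Wiberg values, taken from GFN2-xTB. For the two bonds that break, the transition state shows C2-N8 measuring 1.55 Å in the transition structure and O7-H7 at 1.22 Å in the transition structure. Beside these lengths stand a bond order of 0.78 for C2-N8 and a bond order of 0.39 for O7-H7. Within the acetate, the saddle point has a bond order of 1.29 for C5-O6. The new carbon-oxygen bond appears at the transition state with an O7-C2 distance of 1.94 Å at the transition state. The guess of 1.75 Å for O7-C2 ended up 0.19 Å too short. Beside this stands a bond order of 0.33 for O7-C2. The bond between the proton and the acetate oxygen shows a bond order of 0.44 for H7-O6 and H7-O6 at 1.20 Å at the transition state. The guess of 1.12 Å for H7-O6 ended up 0.08 Å too short. The electronic energies hold no zero-point energy, and a hydrogen moves in this step. A hydrogen bond that is not drawn joins a hydroxyl hydrogen that stays on its atom to an oxygen (one bond from C5) at all three points. A hydrogen bond that is not drawn joins another hydroxyl hydrogen that stays on its atom to N8 at the end. The path ends with the pyridine off the carbon, and a shallow adduct in between cannot be ruled out at the reference level.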